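`CN(C)C(=O)[CH:5]=[N+:1]=[N-:2].C1CC1[C:4]#[CH:3]>>CN(C)C(=O)[C@H:5]1[N:1]=[N:2][CH:3]=[C:4]1C1CC1`

`CN(C)C(=O)[CH:5]=[N+:1]=[N-:2].COC[C:4]#[CH:3]>>COC[C:4]1=[CH:3][N:2]=[N:1][C@@H:5]1C(=O)N(C)C`

The two reactions shown share their class: either one, taken from left to right as drawn, is a 1,3-dipolar cycloaddition of a diazo compound to an alkyne.

Single change between the two: the group on C4, cyclopropyl in the cyclopropyl member, methoxymethyl in the methoxymethyl member. Left-hand side of each: the same diazo compound plus a terminal alkyne. In the diazo compound, C5 carries one hydrogen and the dimethylamide group and is double-bonded to N1, and N1 is double-bonded to N2; formal plus on N1, formal minus on N2. In the alkyne, C3 carries a hydrogen and is triple-bonded to C4. Right-hand side of each: one molecule, with a ring of five atoms running C5, N1, N2, C3, C4. New on the right, in both members: C5-C4 and N2-C3. No bond is gone outright. C5-N1 drops to a single bond and C4-C3 drops to a double bond. The formal charges are gone too. Where the group sits: directly on C4, an atom whose bonds change, on both sides. On the left C4 is an alkyne carbon; on the right it is a ring carbon bonded to C5 and C3. In the cyclopropyl member, a carbon of the cyclopropyl ring is the atom bound to C4. In the methoxymethyl member, that atom is the methylene carbon, with the oxygen one atom further off and the methyl carbon beyond it.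

Right-hand side less left-hand side, taken between the separate, relaxed molecules of the two sides: that is either member's reaction energy; the same structures, those optimised in the gas phase, are used in both media; the level B3LYP-D3(BJ)/def2-SVP and electronic energy are common to the four reaction energies; reaction energies are ranked with their signs, the more negative being the lower, and not ranked at 1.0 kcal/mol or less apart.

The reaction energies in the gas phase are -50.3 kcal/mol (the cyclopropyl member) and -52.9 kcal/mol (the methoxymethyl member); the difference comes to 2.6 kcal/mol, and the lower value belongs to the methoxymethyl member.

In a conductor-like polarizable continuum model of acetonitrile the cyclopropyl member shows a reaction energy of -49.2 kcal/mol, the methoxymethyl member one of -51.1 kcal/mol: the methoxymethyl member is lower in reaction energy by 1.9 kcal/mol.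

Run the methoxymethyl member's reaction forwards and the cyclopropyl member's backwards, on paper: the energy of that exchange is the methoxymethyl member's reaction energy less the cyclopropyl member's.

The step from the gas phase to the conductor-like model of acetonitrile changes the reaction energy of the cyclopropyl member by +1.1 kcal/mol and that of the methoxymethyl member by +1.8 kcal/mol: the difference goes from -2.6 kcal/mol to -1.9 kcal/mol, a change of 0.7 kcal/mol.

From 315 reactions of this class 329 pairs were formed and counted: signs aside, the median is 1.0 kcal/mol for a reaction energy's shift and 0.6 kcal/mol for a difference's change, and 1.6 kcal/mol bounds the change in eight pairs out of ten; a lower member can be named in the gas phase in 261 pairs: in the conductor-like model of acetonitrile the same member is lower in 227, the other in none, and the call is too close in 34; this pair is part of that count.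

If a further pair from the class is to be judged, the difference in the conductor-like model of acetonitrile can be put equal to the one in the gas phase, a rule that is off by 1.6 kcal/mol or less eight times out of ten; in 227 of the 261 ranked pairs the lower member stays the same; for a single reaction energy the median shift is 1.0 kcal/mol, above the difference's 0.6 kcal/mol yet under two times that; whether the continuum model is right in itself, these counts do not say.

Held against that rule, this pair's difference changes by 0.7 kcal/mol, within the rule's 1.6 kcal/mol; and the methoxymethyl member keeps the lower reaction energy from the gas phase to the conductor-like model of acetonitrile.

How often such an estimate holds was counted on some computed cases of the class; for further cases it may hold less often.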